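The same two molecules start every path, and I begin there. One is the dipole `C/[N+:7]([CH2-:5])=[CH:2]/[C:8](C)=O`. The other is the alkene `CO[C:9](C)=[CH2:4]`. I read the dipole atom by atom. N7 stands in the middle and carries the formal plus charge. C5 is a methylene end with the formal minus charge. C2 is the other end, with one hydrogen and the acetyl group, whose carbonyl carbon is C8. Now the alkene. C9 holds the methoxy group and a methyl group. C4 is a bare methylene end. C4 and C9 share the double bond.

Two ends on each molecule give two ways to pair them. I write out one pairing: `C/[N+:7]([CH2-:5])=[CH:2]/[C:8](C)=O.CO[C:9](C)=[CH2:4]>>CO[C@@:9]1(C)[CH2:5][N:7](C)[C@H:2]([C:8](C)=O)[CH2:4]1`. Here C2-C4 and C5-C9 form, and the two substituted carbons, C2 and C9, stay apart in the new ring. I write out the other: `C/[N+:7]([CH2-:5])=[CH:2]/[C:8](C)=O.CO[C:9](C)=[CH2:4]>>CO[C@@:9]1(C)[C@@H:2]([C:8](C)=O)[N:7](C)[CH2:5][CH2:4]1`. Here C2-C9 and C5-C4 form, and C2 and C9 end up bonded to each other. On all four paths, C4-C9 drops to a single bond, and so does C2-N7.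

Each pairing then splits by shape. The reference group is the methyl on the alkene. For endo it points to the side of the dipole's middle atom, and for exo away from it. That makes four paths, each named for what it does. The exo substituted carbons apart path ends at `CO[C@:9]1(C)[CH2:4][C@@H:2]([C:8](C)=O)[N:7](C)[CH2:5]1`. The endo substituted carbons apart path ends at `CO[C@:9]1(C)[CH2:4][C@H:2]([C:8](C)=O)[N:7](C)[CH2:5]1`. The endo substituted carbons bonded path ends at `CO[C@:9]1(C)[CH2:4][CH2:5][N:7](C)[C@@H:2]1[C:8](C)=O`. The exo substituted carbons bonded path ends at `CO[C@@:9]1(C)[CH2:4][CH2:5][N:7](C)[C@@H:2]1[C:8](C)=O`. Each product holds a five-membered ring. All four transition states are s-cis at the carbonyl group on C2, and I set that aside as common ground.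

Four questions stay open. How far has each new bond come at its transition state? How high is each barrier? Does the pairing matter, or the shape? What charges do the reacting carbons carry?

I take the bonds now, and I fix my measure: the bond orders are of Wiberg's kind, in the IAO basis and the charges are IAO charges, at B3LYP-D3(BJ)/def2-SVP.

I start with the pairing that keeps the substituted carbons apart. C2-C4 has made 28% of its change in bond order at the transition state of the exo substituted carbons apart path, and C5-C9 has made 37% of its change in bond order. I switch to the endo form of that pairing. C2-C4 has made 30% of its change in bond order at the transition state of the endo substituted carbons apart path, and C5-C9 has made 44% of its change in bond order.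

Now the other pairing, endo form. C2-C9 has made 17% of its change in bond order at the transition state of the endo substituted carbons bonded path, and C5-C4 has made 47% of its change in bond order. Comparing the two new bonds there, at the transition state of the endo substituted carbons bonded path, C5-C4 is further along than C2-C9. Its exo form comes next. C2-C9 has made 14% of its change in bond order at the transition state of the exo substituted carbons bonded path, and C5-C4 has made 46% of its change in bond order. For that pair of bonds, at the transition state of the exo substituted carbons bonded path, C5-C4 is further along than C2-C9. Where do these saddle points stand on their paths? In the calculation, the transition state is early in all four paths.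

Energies now. What follows is electronic energy at ωB97M-V/def2-TZVP on geometries from B3LYP-D3(BJ)/def2-SVP in the gas phase, with each barrier counted from the separated molecules, wherever nothing else is named. How high is each barrier? The calculation lays them out in rising order of the barrier in electronic energy above the separated molecules at ωB97M-V/def2-TZVP//B3LYP-D3(BJ)/def2-SVP in the gas phase: the endo substituted carbons bonded path, 9.2 kcal/mol, and the exo substituted carbons bonded path, 10.0 kcal/mol, about the same; the endo substituted carbons apart path, 12.7 kcal/mol, and the exo substituted carbons apart path, 13.6 kcal/mol, about the same.

I look closely at the two bonded paths. Here the barrier in electronic energy above the separated molecules at ωB97M-V/def2-TZVP//B3LYP-D3(BJ)/def2-SVP in the gas phase of the endo substituted carbons bonded path and that of the exo substituted carbons bonded path lie 0.8 kcal/mol apart, which counts as about the same. I commit to what that gives: the endo substituted carbons bonded path and the exo substituted carbons bonded path lie too close to name a winner.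

I turn across the pairings, endo form with endo form. Computed, the barrier in electronic energy above the separated molecules at ωB97M-V/def2-TZVP//B3LYP-D3(BJ)/def2-SVP in the gas phase of the endo substituted carbons apart path lies 3.5 kcal/mol above that of the endo substituted carbons bonded path. I bring in the remaining path. Here the barrier in electronic energy above the separated molecules at ωB97M-V/def2-TZVP//B3LYP-D3(BJ)/def2-SVP in the gas phase of the exo substituted carbons apart path lies 4.4 kcal/mol above that of the endo substituted carbons bonded path. For the whole series I write down a range of 4.4 kcal/mol between the lowest and the highest value of the barrier in electronic energy above the separated molecules at ωB97M-V/def2-TZVP//B3LYP-D3(BJ)/def2-SVP in the gas phase in the series.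

And the products? For them I get, in rising order of the reaction energy in electronic energy between the separate, relaxed molecules of the two sides at ωB97M-V/def2-TZVP//B3LYP-D3(BJ)/def2-SVP in the gas phase: the endo substituted carbons apart path, -51.6 kcal/mol; the endo substituted carbons bonded path, -50.2 kcal/mol, and the exo substituted carbons bonded path, -50.2 kcal/mol, and the exo substituted carbons apart path, -50.0 kcal/mol, about the same.

On to the charges, one atom at a time. On the alkene side I read C9 with a charge of 0.18 e at the transition state of the exo substituted carbons apart path and C4 with a charge of -0.33 e. The endo form of that pairing shows C9 with a charge of 0.19 e at the transition state of the endo substituted carbons apart path and C4 with a charge of -0.36 e. The other pairing shows C9 with a charge of 0.23 e at the transition state of the endo substituted carbons bonded path and C4 with a charge of -0.36 e. Its exo form shows C9 with a charge of 0.23 e at the transition state of the exo substituted carbons bonded path and C4 with a charge of -0.33 e.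

I move to the dipole, at C2. The calculation has them in rising order of the charge on C2 at the transition state: the exo substituted carbons bonded path, -0.24 e, and the endo substituted carbons bonded path, -0.23 e, about the same; the endo substituted carbons apart path, -0.16 e, and the exo substituted carbons apart path, -0.16 e, about the same. Does the charge on C2 at the transition state go along with the barrier?

Among the four paths, in every pair that differs in both, the lower barrier in electronic energy above the separated molecules at ωB97M-V/def2-TZVP//B3LYP-D3(BJ)/def2-SVP in the gas phase goes with the more negative charge on C2 at the transition state.

Now C5. The calculation has them in rising order of the charge on C5 at the transition state: the exo substituted carbons apart path, -0.23 e; the endo substituted carbons apart path, -0.20 e; the endo substituted carbons bonded path, -0.16 e, and the exo substituted carbons bonded path, -0.16 e, about the same. Does the charge on C5 at the transition state go along with the barrier?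

Among the four paths, in every pair that differs in both, the lower barrier in electronic energy above the separated molecules at ωB97M-V/def2-TZVP//B3LYP-D3(BJ)/def2-SVP in the gas phase goes with the less negative charge on C5 at the transition state.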